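`COC(=O)[C@@]1(SC)C[C@@H:5]2[C:7](=O)[O:2][C@H:4]1[CH:3]=[CH:6]2`

Student: Which bonds have to be made and broken in this step, and what happens at C5-C7 and C4-O2?

Tutor: The bonds to look for are C5-C7 and C4-O2, and both stand in this drawing: `COC(=O)[C@@]1(SC)C[C@@H:5]2[C:7](=O)[O:2][C@H:4]1[CH:3]=[CH:6]2>>O=[C:7]=[O:2].COC(=O)[C@@]1(SC)C[CH:5]=[CH:6][CH:3]=[CH:4]1`.

As drawn, from left to right, this step is a retro-Diels-Alder loss of carbon dioxide from the bicyclic adduct of a 2-pyrone and an alkene.

The left side is one molecule, `COC(=O)[C@@]1(SC)C[C@H:5]2[CH:6]=[CH:3][C@@H:4]1[O:2][C:7]2=O`, a bicyclic lactone. Its bridgehead carbons are C4 and C5, and each of them carries one hydrogen. Three bridges join them. One is the lactone unit, in which C7 carries a carbonyl oxygen and is bonded to O2. The second is the alkene unit of C3 and C6, with one hydrogen on each of these carbons. The third is a pair of carbons: a methylene carbon attached at C5, and a quaternary carbon attached at C4 that bears a methyl ester group and a methylthio group.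

The right side holds two molecules. The first, `O=[C:7]=[O:2]`, is carbon dioxide, built from C7, O2 and the carbonyl oxygen. The second, `COC(=O)[C@]1(SC)C=CC=CC1`, is a six-membered carbocycle with two double bonds in the ring.

Two bonds break: C5-C7 ties the lactone unit to one bridgehead, and C4-O2 ties it to the other. On the right, C7 and O2 have no bond to any atom of the ring. No bond forms between atoms that were apart on the left. O2-C7 rises to a double bond. C5-C6 rises to a double bond, and C3-C4 rises to a double bond. C6-C3 drops to a single bond.

Both reaction energies are taken between the separate, relaxed molecules of the two sides, the reactant side's energy being taken off the product side's; throughout this class one molecule becomes two; everything here is at B3LYP-D3(BJ)/def2-SVP in the gas phase, the geometries and harmonic frequencies too; free energies are for ideal gases at 298.15 K, each species at 1 atm.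

This step has an electronic reaction energy of -4.7 kcal/mol; in free energy it stands at -19.9 kcal/mol: a correction of -15.2 kcal/mol.

By itself the entropy term is -12.9 kcal/mol: each of the two products has translation and rotation of its own, where the one reactant had a single share; zero-point energy and thermal enthalpy make up the other -2.3 kcal/mol of the correction.

Class aside, over 8,144 computed steps in which one molecule becomes two, none larger than 24 non-hydrogen atoms, the median correction is -15.1 kcal/mol, four in five from -17.1 kcal/mol to -13.3 kcal/mol; where no class is known, take 15.1 kcal/mol off the electronic reaction energy and keep a margin of 2.0 kcal/mol. The margin is too narrow for some kinds of splitting, though, which take off about 18 kcal/mol.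

In this one class 384 steps are counted: median correction -15.2 kcal/mol, four fifths of them between -15.6 kcal/mol and -14.8 kcal/mol; this step's own correction lies inside that range.

To estimate the reaction energy in free energy of a further step of this class, take 15.2 kcal/mol off its electronic reaction energy and allow 0.4 kcal/mol (how far that range reaches from its median); such a margin covers the correction alone and says nothing of how accurate either reaction energy is.

The coarser rule, worked on this step, gives -19.8 kcal/mol where the calculation has -19.9 kcal/mol: 0.1 kcal/mol apart, inside the coarser rule's margin of 2.0 kcal/mol.

With the class's median, -4.7 kcal/mol less 15.2 kcal/mol, the estimate for this step, -19.9 kcal/mol, meets the computed value to the tenth; of the two the class's rule lands nearer.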